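Bonds to make and break in `N#C/[CH:2]=[CH:5]/[CH:4]=[CH2:1].O=[N+]([O-])[CH:7]=[CH2:3]>>N#C[C@@H:2]1[CH:5]=[CH:4][CH2:1][C@@H:7]([N+](=O)[O-])[CH2:3]1`: C1-C7 and C2-C3 form, and no bond breaks outright. The step drawn here, read from left to right, is a Diels-Alder reaction. The diene is `[CH2:1]=[CH:4]/[CH:5]=[CH:2]/C#N`, an open chain of four carbons running C1, C4, C5, C2, with its double bonds drawn at C1-C4 and C5-C2. C1 is a bare methylene end; C2, the other end, carries the cyano group and one hydrogen. The dienophile is nitroethene, `[CH2:3]=[CH:7][N+](=O)[O-]`, with its double bond between C7 and C3. C7 carries the nitro group, drawn with a positive nitrogen and a negative oxygen, and C3 is a bare methylene end. C1-C4 drops to a single bond, C5-C2 drops to a single bond and C7-C3 drops to a single bond, while C4-C5 rises to a double bond. At the saddle point the reacting atoms form a ring of six atoms, in the exo arrangement, with the nitro group as reference group. The product, `N#C[C@@H:2]1[CH:5]=[CH:4][CH2:1][C@@H:7]([N+](=O)[O-])[CH2:3]1`, is a cyclohexene with its double bond at C4-C5; C2 now bears the cyano group and one hydrogen in the ring, C7 the nitro group and one hydrogen, each a drawn stereocentre. Measured from the separated molecules, the two barriers share one level, B3LYP-D3(BJ)/def2-SVP in the gas phase, which also gave geometries and harmonic frequencies; in this class two molecules meet at the saddle point. No vibration is ever at rest; what all of them keep at absolute zero is the zero-point energy, and its change enters the barrier. With zero-point energy the barrier of this step reads 13.1 kcal/mol, in electronic energy 11.0 kcal/mol: they differ by the correction, +2.1 kcal/mol. 3,922 of this class's steps give a median correction of +1.7 kcal/mol; their middle four fifths span +1.3 kcal/mol to +2.1 kcal/mol; the step told here lies at the upper end of that range. To estimate a further step of this class, add 1.7 kcal/mol to its electronic barrier and expect to be within 0.4 kcal/mol, as for at least four in five counted steps. Tried on this step: 11.0 kcal/mol and 1.7 kcal/mol add up to 12.7 kcal/mol; the calculation gives 13.1 kcal/mol: 0.4 kcal/mol off, inside the margin.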